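Student: When somebody quotes the barrier of this cycloaddition, which number do they mean?

Tutor: Begin with the bonds. In `CC(C)[C:3]#[N+:9][O-:1].C/[CH:8]=[CH:6]/C>>CC(C)[C:3]1=[N:9][O:1][C@H:6](C)[C@H:8]1C` two new bonds appear: C3-C8 forms and O1-C6 forms. These two link the carbon end and the oxygen end of `CC(C)[C:3]#[N+:9][O-:1]` to the two alkene carbons of `C/[CH:8]=[CH:6]/C`. In the drawing, C3-N9 drops to a double bond and C8-C6 drops to a single bond. The reacting atoms C3, N9, O1, C6 and C8 form a ring of five atoms at the transition state, and the product `CC(C)C1=NO[C@H](C)[C@H]1C` keeps them as its ring.

There is one saddle point, then, and still several questions. How high does it lie? From which starting point is that height counted? And what does each level of theory make of the same geometries?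

A convention comes before any energy: what follows is electronic energy at ωB97M-V/def2-TZVP on geometries from B3LYP-D3(BJ)/def2-SVP in the gas phase wherever nothing else is named, with each barrier counted from the separated molecules. Under that convention the calculation finds a 14.6 kcal/mol barrier in electronic energy above the separated molecules at ωB97M-V/def2-TZVP//B3LYP-D3(BJ)/def2-SVP in the gas phase.

Now the starting point of the count. The two molecules can meet and settle into a complex on the way to the saddle point, and that complex is a zero of its own. Counting from it, the same saddle point shows a 19.2 kcal/mol barrier in electronic energy above the complex of the two partners at ωB97M-V/def2-TZVP//B3LYP-D3(BJ)/def2-SVP in the gas phase. How far apart do the two zeros lie at the level that produced the geometries? There, counted from the complex of the two partners the barrier in electronic energy at B3LYP-D3(BJ)/def2-SVP in the gas phase is 6.1 kcal/mol higher than counted from the separated molecules. The depth of the complex is no sharp number here: in a double-zeta basis close partners borrow each other's basis functions, and that lowers both the complex and the transition state by a few kcal/mol against the separated molecules.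

Next the level of theory, with every geometry left untouched. Set side by side, the barrier in electronic energy above the separated molecules in the gas phase, always with the saddle point and the minima on both sides as optimised at B3LYP-D3(BJ)/def2-SVP, comes to 10.0 kcal/mol at B3LYP-D3(BJ)/def2-SVP, 12.7 kcal/mol at B3LYP-D3(BJ)/def2-TZVP, 15.3 kcal/mol at M06-2X/6-311+G(d,p), 17.7 kcal/mol at M06-2X/def2-TZVP and 14.6 kcal/mol at ωB97M-V/def2-TZVP. Each of these can also be quoted as a shift against the geometry's own level. With the same functional, in electronic energy in the gas phase, the change from B3LYP-D3(BJ)/def2-SVP to B3LYP-D3(BJ)/def2-TZVP//B3LYP-D3(BJ)/def2-SVP raises the barrier, counted from the separated molecules, by 2.8 kcal/mol. With the other functional, in electronic energy in the gas phase, the change from B3LYP-D3(BJ)/def2-SVP to M06-2X/6-311+G(d,p)//B3LYP-D3(BJ)/def2-SVP raises the barrier, counted from the separated molecules, by 5.3 kcal/mol. Finally, in electronic energy in the gas phase, the change from B3LYP-D3(BJ)/def2-SVP to M06-2X/def2-TZVP//B3LYP-D3(BJ)/def2-SVP raises the barrier, counted from the separated molecules, by 7.7 kcal/mol.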